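`C/[N+:6]([CH2-:9])=[CH:8]\C#N.FC(F)(F)[C:7]#[CH:2]>>C[N:6]1[CH2:9][CH:2]=[C:7](C(F)(F)F)[C@@H:8]1C#N`

`C/[N+:6]([CH2-:9])=[CH:8]\C#N.N#C[C:7]#[CH:2]>>C[N:6]1[CH2:9][CH:2]=[C:7](C#N)[C@H:8]1C#N`

The pair shown is made of two reactions of a single class: from left to right as drawn, a 1,3-dipolar cycloaddition of an azomethine ylide to an alkyne each time.

The single change between the two reactions is the group on C7: a trifluoromethyl group in the trifluoromethyl member, a cyano group in the cyano member. On the left-hand side of each stand two molecules. One is the same ylide in both: N6 carries a methyl group, the methylene end C9 and a double bond to C8, and C8 carries a hydrogen and a cyano group. N6 has the plus charge and C9 the minus charge. The other molecule is a terminal alkyne with its hydrogen on C2. On the right-hand side of each stands one neutral molecule, with a five-membered ring of N6, C9, C2, C7 and C8. The right-hand side has two bonds that the left-hand side lacks: C8-C7 and C9-C2 form. No bond is lost outright. C7-C2, a triple bond on the left, is a double bond in the ring, and the carbon-nitrogen double bond of the ylide is a single bond in the ring. The varied group is bonded directly to C7, an atom whose bonds change: an alkyne carbon on the left, a ring alkene carbon on the right. In the ring of the cyano member, cyano groups stand on both C7 and C8.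

The same structures, those optimised in the gas phase, are used in both media; lower means further towards the negative; at 1.0 kcal/mol or less apart, two reaction energies are too close to call; both reaction energies are defined alike: the difference between the separate, relaxed molecules of the two sides, with the left-hand side subtracted; the level B3LYP-D3(BJ)/def2-SVP and electronic energy are common to the four reaction energies.

In the gas phase, -79.6 kcal/mol is computed as the reaction energy of the trifluoromethyl member, -72.6 kcal/mol as that of the cyano member; the two differ by 7.0 kcal/mol, with the trifluoromethyl member the lower.

The trifluoromethyl member has a reaction energy of -77.1 kcal/mol in a conductor-like polarizable continuum model of toluene, the cyano member one of -70.6 kcal/mol: a difference of 6.5 kcal/mol, and the trifluoromethyl member lies lower.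

The difference, the cyano member's reaction energy less the trifluoromethyl member's, is what a formal exchange would cost or give: the cyano member's reaction forwards together with the trifluoromethyl member's backwards.

The step from the gas phase to the conductor-like model of toluene changes the reaction energy of the trifluoromethyl member by +2.5 kcal/mol and that of the cyano member by +2.0 kcal/mol; with its sign, the difference is +7.0 kcal/mol before and +6.5 kcal/mol after the change, 0.5 kcal/mol apart.

In this class, where 545 pairs of 374 reactions are counted, this change of medium shifts a reaction energy by 2.3 kcal/mol and the difference within a pair by 0.4 kcal/mol, median sizes; in eight pairs out of ten the difference changes by at most 0.8 kcal/mol; of 468 pairs with a lower member in the gas phase, that member is still the lower in the conductor-like model of toluene in 462, the other one in none, and the call is too close in 6; this pair was itself counted.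

If a further pair from the class is to be judged, carry the difference in the gas phase over unchanged; eight times out of ten the difference in the conductor-like model of toluene lies within 0.8 kcal/mol of that; the lower member stays the lower in 462 of 468 pairs that can be ranked; the 0.4 kcal/mol of a difference compares with 2.3 kcal/mol for a reaction energy on its own: at least double; what is measured is the change of medium, not the error of the continuum model.

This pair: a change of 0.5 kcal/mol in the difference, within the 0.8 kcal/mol that covers eight pairs in ten; and the trifluoromethyl member keeps the lower reaction energy from the gas phase to the conductor-like model of toluene.

How often such an estimate holds was counted on some computed cases of the class; for further cases it may hold less often.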